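The ring of atoms in which the bonds change can be read from the reaction itself: `Cl/[CH:4]=[CH:2]/[CH:9]=[CH2:8].CC[C:3](C=O)=[CH2:6]>>CC[C@:3]1(C=O)[C@H:4](Cl)[CH:2]=[CH:9][CH2:8][CH2:6]1`. At the transition state the reacting atoms form a ring of six atoms: C8, C9, C2, C4, C3 and C6. C4 carries the chlorine, while C3 carries the ethyl and formyl groups.

The step drawn here, read from left to right, is a Diels-Alder reaction.

Which bonds change around that ring? Two bonds form, C8-C6 and C4-C3. C9-C2 rises to a double bond. C8-C9 drops to a single bond, C2-C4 drops to a single bond, and C6-C3 drops to a single bond.

Where do the structures come from? The saddle point and the minima on both sides were optimised at B3LYP-D3(BJ)/def2-SVP, and the transition state found there is exo, with the formyl group s-cis to the reacting C6-C3 double bond. B3LYP/def2-SVP and ωB97X-D/def2-TZVP are single points on those same geometries. That leaves two open questions: what barrier does each level give, and how far apart do the numbers lie?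

How high is the saddle point on the level of its own geometry? Here the level is B3LYP-D3(BJ)/def2-SVP in the gas phase, energies are told in electronic energy and a barrier is measured from the separated molecules, save where something else is named. The calculation finds a 10.5 kcal/mol barrier in electronic energy above the separated molecules at B3LYP-D3(BJ)/def2-SVP in the gas phase.

What do the single points give for the same saddle point? The first of them comes to a 21.4 kcal/mol barrier in electronic energy above the separated molecules at B3LYP/def2-SVP//B3LYP-D3(BJ)/def2-SVP in the gas phase. The second comes to an 18.9 kcal/mol barrier in electronic energy above the separated molecules at ωB97X-D/def2-TZVP//B3LYP-D3(BJ)/def2-SVP in the gas phase.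

And what separates the two ends of the step, the reactants and the ring product? Computed on the geometry's own level, the step has a reaction energy of -42.1 kcal/mol in electronic energy between the separate, relaxed molecules of the two sides at B3LYP-D3(BJ)/def2-SVP in the gas phase. The first single point gives a reaction energy of -30.6 kcal/mol in electronic energy between the separate, relaxed molecules of the two sides at B3LYP/def2-SVP//B3LYP-D3(BJ)/def2-SVP in the gas phase. The second gives a reaction energy of -40.9 kcal/mol in electronic energy between the separate, relaxed molecules of the two sides at ωB97X-D/def2-TZVP//B3LYP-D3(BJ)/def2-SVP in the gas phase.

Back to the saddle point: by how much does each barrier differ from the one on the geometry's own level, and in which direction? Set against B3LYP-D3(BJ)/def2-SVP, B3LYP/def2-SVP//B3LYP-D3(BJ)/def2-SVP raises the barrier, counted from the separated molecules, by 10.9 kcal/mol; both barriers are in electronic energy in the gas phase. For the second single point, set against B3LYP-D3(BJ)/def2-SVP, ωB97X-D/def2-TZVP//B3LYP-D3(BJ)/def2-SVP raises the barrier, counted from the separated molecules, by 8.4 kcal/mol; both barriers are in electronic energy in the gas phase.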